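A: In `n1c(N)nc(cc1C)-c1c(OC[CH:5]=[CH2:3])[c:8]cc(N2C[C@H](O)[C@H](C2)O)c1>>[c:8]12c(OC[C@@H:5]2[CH2:3])c(-c2cc(C)nc(N)n2)cc(N2C[C@H](O)[C@@H](O)C2)c1`, C8 is the ring carbon drawn without hydrogen, and it is the radical centre. One neighbour of C8 carries the oxygen of the allyl group. The other neighbour bears a hydrogen, and the next ring carbon holds the pyrrolidine nitrogen. The aminopyrimidine ring sits on the other neighbour of the oxygen-bearing carbon.

B: And the alkene?

A: C5 is its inner carbon, joined to the methylene group on oxygen. C3 is the terminal methylene carbon.

B: Which bonds change?

A: C5-C8 forms, and C3-C5 turns into a single bond. In the product the radical sits on C3.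

B: Give the step its class.

A: As drawn, the step is a closure of a five-membered ring by an aryl radical onto an allyl group.

B: How far apart are C5 and C8 in the transition state? And what has become of the alkene bond there?

A: The computed structure shows C5-C8 measuring 2.34 Å at the saddle point, with C3-C5 measuring 1.34 Å in the transition state.

B: Set that second length beside the two sides of the step.

A: The calculation places C3-C5 at 1.32 Å at the start of the path beside C3-C5 at 1.48 Å at the end of the path. For the new bond there is C5-C8 at 1.52 Å at the path's product end.

B: How high is the barrier?

A: For the energies, the scale is gas-phase electronic energy, from the reactant-side minimum. Behind the structures and energies stands OrbMol v2, which is a neural network potential. The step has a barrier of 2.1 kcal/mol. The path started from a single initial conformer.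

B: And where does the product lie?

A: The step comes with a -35.4 kcal/mol reaction energy, between the path's two minima. The potential stands in for ωB97M-V/def2-TZVPD.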